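A: The step as drawn is `C/[C:8]([N:6]=[N+:3]=[N-:2])=[N:4]\c1ccc(-c2ccoc2)cc1>>C[c:8]1[n:6][n:3][n:2][n:4]1-c1ccc(-c2ccoc2)cc1`. C8 carries a methyl group and stands double-bonded to N4. N4 carries a phenyl ring, and that ring bears a furan ring at its para position. N6 sits on C8 and opens the azide chain that runs through N3 to N2.

B: Which bond is new on the right-hand side?

A: N4-N2 forms. The drawn product has a five-membered ring of one carbon and four nitrogen atoms, with the methyl group on its carbon and the phenyl ring on a nitrogen.

A: The step drawn here, read from left to right, is an azide-tetrazole ring closure.

B: Where was the geometry found?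

A: The saddle point and the minima on both sides were optimised at B3LYP-D3(BJ)/def2-SVP in gas phase; every other level here is a single point on those structures.

B: How high is the barrier, what is the reaction energy, and how far does each number differ from level to level?

A: Unless something else is named, an energy here is an electronic energy at B3LYP-D3(BJ)/def2-SVP in the gas phase, and a barrier is counted from the minimum at the reactant end of the path. The computed step has a barrier of 14.0 kcal/mol in electronic energy above the minimum at the reactant end of the path at B3LYP-D3(BJ)/def2-SVP in the gas phase. Beside it stands a reaction energy in electronic energy between the minima at the two ends of the path at B3LYP-D3(BJ)/def2-SVP in the gas phase that comes to -12.0 kcal/mol.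

B: What comes out at B3LYP-D3(BJ)/def2-TZVP, with its other basis set?

A: This single point yields a barrier of 14.4 kcal/mol in electronic energy above the minimum at the reactant end of the path at B3LYP-D3(BJ)/def2-TZVP//B3LYP-D3(BJ)/def2-SVP in the gas phase. Next to that barrier comes a reaction energy in electronic energy between the minima at the two ends of the path at B3LYP-D3(BJ)/def2-TZVP//B3LYP-D3(BJ)/def2-SVP in the gas phase that comes to -10.9 kcal/mol. Set against B3LYP-D3(BJ)/def2-SVP, B3LYP-D3(BJ)/def2-TZVP//B3LYP-D3(BJ)/def2-SVP moves the barrier, counted from the minimum at the reactant end of the path, by 0.4 kcal/mol, which counts as about the same, both in electronic energy in the gas phase.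

B: And at B3LYP/6-31G(d)?

A: There the step has a barrier of 12.8 kcal/mol in electronic energy above the minimum at the reactant end of the path at B3LYP/6-31G(d)//B3LYP-D3(BJ)/def2-SVP in the gas phase. Beside it stands a reaction energy in electronic energy between the minima at the two ends of the path at B3LYP/6-31G(d)//B3LYP-D3(BJ)/def2-SVP in the gas phase that comes to -14.4 kcal/mol. Set against B3LYP-D3(BJ)/def2-SVP, B3LYP/6-31G(d)//B3LYP-D3(BJ)/def2-SVP lowers the barrier, counted from the minimum at the reactant end of the path, by 1.2 kcal/mol, both in electronic energy in the gas phase.

B: What about M06-2X/6-31G(d)?

A: That single point yields a barrier of 15.5 kcal/mol in electronic energy above the minimum at the reactant end of the path at M06-2X/6-31G(d)//B3LYP-D3(BJ)/def2-SVP in the gas phase. Next to it comes a reaction energy in electronic energy between the minima at the two ends of the path at M06-2X/6-31G(d)//B3LYP-D3(BJ)/def2-SVP in the gas phase that comes to -19.3 kcal/mol. Set against B3LYP-D3(BJ)/def2-SVP, M06-2X/6-31G(d)//B3LYP-D3(BJ)/def2-SVP raises the barrier, counted from the minimum at the reactant end of the path, by 1.5 kcal/mol, both in electronic energy in the gas phase.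

B: Which numbers remain for ωB97X-D/6-311+G(d,p)?

A: The step there has a barrier of 15.2 kcal/mol in electronic energy above the minimum at the reactant end of the path at ωB97X-D/6-311+G(d,p)//B3LYP-D3(BJ)/def2-SVP in the gas phase. Beside it stands a reaction energy in electronic energy between the minima at the two ends of the path at ωB97X-D/6-311+G(d,p)//B3LYP-D3(BJ)/def2-SVP in the gas phase that comes to -17.0 kcal/mol. Set against B3LYP-D3(BJ)/def2-SVP, ωB97X-D/6-311+G(d,p)//B3LYP-D3(BJ)/def2-SVP raises the barrier, counted from the minimum at the reactant end of the path, by 1.2 kcal/mol, both in electronic energy in the gas phase.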